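Let me start at the left of the arrow, with the two reactants as drawn. The step is `Clc1ccc([C:9]#[N+:4][S-:3])cc1.C[C:2](C=O)=[CH2:8]>>C[C@:2]1(C=O)[C:9](c2ccc(Cl)cc2)=[N:4][S:3][CH2:8]1`.

The step drawn here, read from left to right, is a 1,3-dipolar cycloaddition of a nitrile sulfide to an alkene.

I take the left molecule, `[S-:3][N+:4]#[C:9]c1ccc(Cl)cc1`. C9 carries a benzene ring with a chlorine on it. C9 is triply bonded to N4. N4 holds the formal plus charge, and S3 next to it holds the formal minus charge. Now the other molecule, `[CH2:8]=[C:2](C)C=O`. It has a double bond between C2 and C8. C2 bears a methyl group and an aldehyde group. C8 is a bare methylene end.

Now the right of the arrow, `C[C@@:2]1(C=O)[CH2:8][S:3][N:4]=[C:9]1c1ccc(Cl)cc1`. The ring there has five members: three carbons, one nitrogen, one sulfur. It carries no formal charges. I walk around it by label: C2, C9, N4, S3, C8, and back to C2. I commit to that atom map before going on. Two bonds form. C9-C2 is a new bond on one side of the ring, and S3-C8 is a new bond on the other. C2-C8 drops to a single bond. C9-N4 is drawn triple on the left and double on the right.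

That leaves three things for me to settle. How high is the barrier? Where does the transition state lie? Do the two new bonds change together or one after the other?

I fix my terms now. The level is B3LYP-D3(BJ)/def2-SVP in the gas phase and the energies are given in electronic energy, unless something else is named; a barrier is counted from the complex of the two partners. By bond order is meant the Wiberg bond order in the IAO basis.

I walk along the path from the reactant end. I look at the two contacts, C9 to C2 and S3 to C8, and at the energy beside them. 25% into the stretch of the path in which the bonds change, the electronic energy at B3LYP-D3(BJ)/def2-SVP in the gas phase stands at 8.1 kcal/mol above the complex of the two partners; C9-C2 is 2.68 Å long (bond order 0.06), S3-C8 is 2.68 Å long (0.18).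

Next I look for the top of the path. The saddle point carries a barrier of 12.3 kcal/mol in electronic energy above the complex of the two partners at B3LYP-D3(BJ)/def2-SVP in the gas phase. Right beside it stands a barrier of 13.3 kcal/mol in electronic energy above the complex of the two partners at ωB97M-V/def2-TZVP//B3LYP-D3(BJ)/def2-SVP in the gas phase.

Where on the path is that top? The transition state lies at 49% of the stretch of the path in which the bonds change. Judged by how far the bond changes have come, the transition state is early.

Now I look at the whole stretch. The path runs in one stage. And the two new bonds, do they keep pace? I read each one at its own mark. C9-C2 is half changed at 67% of the stretch of the path in which the bonds change. S3-C8 is half changed at 54% of that stretch.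

Then I go to the close of that stretch and look at the same two contacts once more. 99% into the stretch of the path in which the bonds change, the electronic energy at B3LYP-D3(BJ)/def2-SVP in the gas phase stands at 17.3 kcal/mol below the complex of the two partners; C9-C2 is 1.65 Å long (bond order 0.86), S3-C8 is 1.93 Å long (0.93).

At 99% of that stretch the path is not yet at its end: the energy there lies 10.5 kcal/mol above the minimum at the product end of the path. The calculation gives a reaction energy in electronic energy between the minima at the two ends of the path at B3LYP-D3(BJ)/def2-SVP in the gas phase that comes to -27.8 kcal/mol. This step's reaction energy is better taken from ωB97M-V/def2-TZVP, which on the same geometries gives -38.9 kcal/mol.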